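How high is the barrier of this step, given that one saddle point can be quoted as so many different numbers?

Let us begin with the drawing: `FC(F)(F)c1ccc([C:1]#[CH:2])cc1.C[B:4](C)[Cl:3]>>C[B:4](C)/[C:1](c1ccc(C(F)(F)F)cc1)=[CH:2]\[Cl:3]`. C1 carries the aryl ring, which has a trifluoromethyl group at its para position, while C2 carries a hydrogen. B4 carries two methyl groups beside Cl3. The step drawn here, read from left to right, is a haloboration of an alkyne, boron and the halogen adding to one side over four centres. C1-B4 and C2-Cl3 form and B4-Cl3 breaks, and C1-C2 is drawn triple on the left and double on the right.

Now take the view from the structures alone. The forecaster reasoned that boron on C1 was the less natural direction. It reasoned that positive charge would then sit on the terminal carbon with no help from the ring. The trifluoromethyl group should make the alkyne a poorer nucleophile toward boron, and that should raise the barrier further. For the overall change, the forecaster reasoned that a carbon-carbon pi bond and a boron-chlorine bond would be traded for a carbon-boron bond and a carbon-chlorine bond. It expected help from the strong carbon-boron bond and the conjugated double bond, and it expected a cost from the lone-pair donation that boron gives up. The forecaster concluded that the addition should run downhill on balance.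

Now for the numbers: energies are given in electronic energy at ωB97M-V/def2-TZVP//B3LYP-D3(BJ)/def2-SVP in the gas phase, unless something else is named, and a barrier is counted from the separated molecules. The calculation finds a barrier in electronic energy above the separated molecules at ωB97M-V/def2-TZVP//B3LYP-D3(BJ)/def2-SVP in the gas phase that comes to 21.4 kcal/mol. The blind forecast of 31.0 kcal/mol for the barrier in electronic energy above the separated molecules at ωB97M-V/def2-TZVP//B3LYP-D3(BJ)/def2-SVP in the gas phase was 9.6 kcal/mol too high.

From that bare electronic figure we can climb the ladder of energies. Zero-point energy brings a barrier in electronic energy with zero-point energy above the separated molecules at ωB97M-V/def2-TZVP//B3LYP-D3(BJ)/def2-SVP in the gas phase that comes to 22.3 kcal/mol. The enthalpy of activation is the difference in enthalpy between the saddle point and the separated molecules, meaning the electronic energy plus zero-point and thermal energy plus the pressure-volume term. The next rung shows a barrier in enthalpy above the separated molecules at ωB97M-V/def2-TZVP//B3LYP-D3(BJ)/def2-SVP in the gas phase that comes to 21.8 kcal/mol. The free energy then shows a barrier in free energy (harmonic, 1 atm) above the separated molecules at ωB97M-V/def2-TZVP//B3LYP-D3(BJ)/def2-SVP in the gas phase that comes to 34.4 kcal/mol. Low modes after Grimme give a barrier in free energy (low modes after Grimme, 1 atm) above the separated molecules at ωB97M-V/def2-TZVP//B3LYP-D3(BJ)/def2-SVP in the gas phase that comes to 35.7 kcal/mol. A change of standard state gives a barrier in free energy (harmonic, 1 M) above the separated molecules at ωB97M-V/def2-TZVP//B3LYP-D3(BJ)/def2-SVP in the gas phase that comes to 32.5 kcal/mol. Both choices at once give a barrier in free energy (low modes after Grimme, 1 M) above the separated molecules at ωB97M-V/def2-TZVP//B3LYP-D3(BJ)/def2-SVP in the gas phase that comes to 33.8 kcal/mol.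

Last comes where the step leads. The step shows a -9.7 kcal/mol reaction energy in electronic energy between the separate, relaxed molecules of the two sides at ωB97M-V/def2-TZVP//B3LYP-D3(BJ)/def2-SVP in the gas phase. The blind forecast of -20.0 kcal/mol for the reaction energy in electronic energy between the separate, relaxed molecules of the two sides at ωB97M-V/def2-TZVP//B3LYP-D3(BJ)/def2-SVP in the gas phase was 10.3 kcal/mol too low. The path has a -5.3 kcal/mol reaction energy in electronic energy between the minima at the two ends of the path at ωB97M-V/def2-TZVP//B3LYP-D3(BJ)/def2-SVP in the gas phase. The geometry level shows a -6.8 kcal/mol reaction energy in electronic energy between the minima at the two ends of the path at B3LYP-D3(BJ)/def2-SVP in the gas phase.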